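I begin at the reactant end of the path, where no bond has started to change. Two molecules stand there, and I write them down with their labels. The reaction as drawn is `N#C[C:6]#[N+:8][N-:7]c1ccccc1.[CH2:5]=[O:9]>>N#C[C:6]1=[N:8][N:7](c2ccccc2)[CH2:5][O:9]1`. As drawn, from left to right, this step is a 1,3-dipolar cycloaddition of a nitrile imine to a carbonyl group.

I read the left molecule atom by atom. C6 carries the cyano group and is drawn with a triple bond to N8. N8 bears the positive formal charge. N7 bears the negative formal charge and carries the phenyl ring. The chain of reacting atoms in this molecule is C6, N8, N7. In the right molecule, C5 is double-bonded to O9, and C5 carries two hydrogens. That is all I have to work with.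

Now the product side. I find O9 on C6 and C5 on N7. So C6-O9 forms, and N7-C5 forms. Those are the two new bonds. They close a ring of five atoms: C6, N8, N7, C5, O9. O9-C5 drops to a single bond. C6-N8 is drawn triple on the left and double on the right. N8 stands between C6 and N7 on both sides of the arrow. The cyano group stays on C6, and the phenyl ring stays on N7. The formal charges are gone on the right side.

The bookkeeping is done. I want numbers now, and I fix what they mean. Unless the sentence names something else, read every energy as electronic energy at B3LYP-D3(BJ)/def2-SVP in the gas phase and every barrier as measured from the complex of the two partners. The bond orders are of Wiberg's kind, in the IAO basis.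

The pairs to watch are C6 with O9 and N7 with C5. 4% into the stretch of the path in which the bonds change, the electronic energy at B3LYP-D3(BJ)/def2-SVP in the gas phase stands at 3.6 kcal/mol above the complex of the two partners; C6-O9 is 2.52 Å long (bond order 0.05), N7-C5 is 2.44 Å long (0.11).

I take the path as it comes. Along the path the bonds change in one stage. Where does the transition state lie? The transition state lies at 39% of the stretch of the path in which the bonds change. How high does it stand? The calculation finds a barrier that comes to 7.5 kcal/mol above the complex of the two partners, in electronic energy at B3LYP-D3(BJ)/def2-SVP in the gas phase. Beside it stands a barrier that comes to 7.7 kcal/mol above the complex of the two partners, in electronic energy at ωB97M-V/def2-TZVP//B3LYP-D3(BJ)/def2-SVP in the gas phase. How far have the two forming bonds come there? The two forming bonds have made 25% of their change in bond order at the transition state, on average: by that measure (under 40% early, over 60% late) it is early; where it lies on the way, in per cent of the stretch, is another measure.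

I go on along the path to C6-O9 and N7-C5. 99% into the stretch of the path in which the bonds change, the electronic energy at B3LYP-D3(BJ)/def2-SVP in the gas phase stands at 36.2 kcal/mol below the complex of the two partners; C6-O9 is 1.41 Å long (bond order 0.98), N7-C5 is 1.60 Å long (0.90). At 99% of that stretch the path is not yet at its end: the energy there lies 10.4 kcal/mol above the minimum at the product end of the path. The calculation gives a reaction energy of -46.6 kcal/mol between the minima at the two ends of the path, in electronic energy at B3LYP-D3(BJ)/def2-SVP in the gas phase. With the geometries unchanged, a better level, ωB97M-V/def2-TZVP, gives this step a reaction energy of -56.2 kcal/mol.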